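`O=[C:7]1[CH2:2][CH:3]=[C:9](Oc2ccccc2)[CH2:6][O:8]1`

C2-C7 and C6-O8 are the two bonds to break in `O=[C:7]1[CH2:2][CH:3]=[C:9](Oc2ccccc2)[CH2:6][O:8]1>>O=[C:7]=[O:8].c1ccc(O[C:9]([CH:3]=[CH2:2])=[CH2:6])cc1`, and no atom pair that starts apart gets joined.

As drawn, from left to right, this step is a retro-hetero-Diels-Alder loss of carbon dioxide from a 3,6-dihydro-2-pyranone to a diene.

The reactant, `O=[C:7]1[CH2:2][CH:3]=[C:9](Oc2ccccc2)[CH2:6][O:8]1`, is a six-membered ring running C7, C2, C3, C9, C6, O8, with a carbonyl oxygen on C7 and a double bond between C3 and C9. C9 carries the phenoxy group, a benzene ring attached through an ether oxygen. C3 carries one hydrogen, while C2 and C6 are methylene carbons with two hydrogens each. Cutting C2-C7 and C6-O8 opens the six-membered ring at two places and splits it into two molecules. C7, its carbonyl oxygen and O8 make up carbon dioxide, `O=[C:7]=[O:8]`, where O8-C7 rises to a double bond. The other four ring atoms, C2, C3, C9 and C6, make up the open-chain diene `[CH2:2]=[CH:3][C:9](=[CH2:6])Oc1ccccc1`, with C2 and C6 as its two methylene ends. In that chain C2-C3 rises to a double bond, C9-C6 rises to a double bond, and C3-C9 drops to a single bond.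

Everything here is at B3LYP-D3(BJ)/def2-SVP in the gas phase, the geometries and harmonic frequencies too; in this class one molecule becomes two; for both reaction energies the reactant side's energy is taken off the product side's: a difference between the separate, relaxed molecules of the two sides. The electronic reaction energy of this step, 0.6 kcal/mol, becomes -3.1 kcal/mol with zero-point energy: the correction amounts to -3.7 kcal/mol. Every vibration keeps some energy even at absolute zero, its zero-point energy; where one molecule splits, some of its vibrations turn into translation and rotation of the two parts, which takes from the product side's zero-point energy. Taking every class together, over 8,144 computed steps in which one molecule becomes two, none larger than 24 non-hydrogen atoms, -3.8 kcal/mol is the median correction, and from -5.0 kcal/mol to -2.4 kcal/mol lie four in five; for any such step of a class not counted here: take 3.8 kcal/mol off its electronic reaction energy; margin 1.4 kcal/mol. Narrowed to this class (492 counted steps) the median correction is -3.6 kcal/mol and four in five fall between -3.9 kcal/mol and -3.3 kcal/mol; this step's own correction lies inside that range. The reaction energy with zero-point energy of a further step of this class is estimated by its electronic reaction energy less 3.6 kcal/mol, the margin being 0.3 kcal/mol, as far as that range reaches from the median; what the margin covers is the correction's spread, not the error of a reaction energy. On this step the coarser rule gives -3.2 kcal/mol against -3.1 kcal/mol computed: 0.1 kcal/mol apart, inside the coarser rule's margin of 1.4 kcal/mol. With the class known, 0.6 kcal/mol less 3.6 kcal/mol comes to -3.0 kcal/mol, which leaves 0.1 kcal/mol to the computed -3.1 kcal/mol, inside the class's margin of 0.3 kcal/mol; on this step neither rule is the closer.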